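What the forecaster could see was the drawn reaction, `C[CH2:8][NH:3][CH:7](N)[NH:6]N>>C/[CH:8]=[NH+:3]/[CH-:7]N.N[NH2:6]`, together with the bonds that change; what it could not see was any energy, length or bond order. The structures themselves say this. In `C[CH2:8][NH:3][CH:7](N)[NH:6]N` the carbon C7 carries an amino group, the hydrazino nitrogen N6 and the nitrogen N3. On the other side of N3 stands C8 of the ethyl group, which bears H8. In the step C7-N6 breaks, C8-H8 breaks and N6-H8 forms. Hydrazine, `N[NH2:6]`, leaves, and what remains is `C/[CH:8]=[NH+:3]/[CH-:7]N`, drawn with a formal positive charge on N3 and a formal negative charge on C7. The reacting atoms H8, C8, N3, C7 and N6 form a ring of five atoms at the transition state.

The forecaster reasoned that a ring of this size would force the hydrogen onto a bent course and would leave the breaking and forming partners poorly aligned. It expected this alone to push the barrier above that of the same kind of fragmentation through a ring one atom larger. The forecaster argued that the bond from C8 to its hydrogen should be an ordinary alkyl bond, helped only by the neighbouring nitrogen, and that the new bond to N6 would not be especially strong. The forecaster pictured the remaining fragment as a charge-separated species that should lie high above the reactant in the absence of any medium. From this the forecaster concluded that the barrier would be very high and that the transition state should sit close to the products in energy and in geometry. The forecaster inferred that the bond from C7 to N6 would be largely broken there, and that the bond from C8 to the hydrogen would be substantially stretched.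

Geometry comes before energy. The bond to the leaving group starts with C7-N6 measuring 1.47 Å at the reactant end of the path, and the optimised saddle point has C7-N6 measuring 2.15 Å at the transition state. For this distance, the forecast of 2.05 Å for C7-N6 was 0.10 Å too short, which counts as a hit. The bond that gives up the hydrogen begins with C8-H8 measuring 1.11 Å at the reactant end of the path and is found with C8-H8 measuring 1.59 Å at the transition state. The forecast of 1.38 Å for C8-H8 was 0.21 Å too short. The hydrogen's new partner is then close, with N6-H8 measuring 1.19 Å.

How far the bonds have come is a matter of bond orders; by bond order is meant the Wiberg bond order in the IAO basis, by charge the IAO charge, at B3LYP-D3(BJ)/def2-SVP. In these terms C7-N6 has covered 70% of the way to its product bond order at the transition state, C8-H8 has covered 62% of the way to its product bond order and N6-H8 has covered 63% of the way to its product bond order. Across the set, the three forming and breaking bonds have made 65% of their change in bond order on average, and along the path the bonds change in one stage. On the position of the saddle point, the blind forecast that the transition state would be late holds: the saddle point is late.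

There remains the height of the climb. As a convention, barriers are counted from the minimum at the reactant end of the path; unless something else is named they are given in electronic energy, in the gas phase, at ωB97M-V/def2-TZVP//B3LYP-D3(BJ)/def2-SVP. The calculation finds a 68.6 kcal/mol barrier in electronic energy above the minimum at the reactant end of the path at ωB97M-V/def2-TZVP//B3LYP-D3(BJ)/def2-SVP in the gas phase. Against that value, the blind forecast of 58.0 kcal/mol for the barrier in electronic energy above the minimum at the reactant end of the path at ωB97M-V/def2-TZVP//B3LYP-D3(BJ)/def2-SVP in the gas phase was 10.6 kcal/mol too low.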